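The forecaster mistakenly reasoned that a diazo carbon bearing an ester group and a methyl group would be the electrophilic end of its molecule, and that the terminal nitrogen would be the nucleophilic end, which in a diazo compound is in fact the carbon. The forecaster judged the alkyne, with a methyl group on one carbon and bromine on the other, to be only weakly polarized. It reasoned that neither molecule would be strongly activated toward the other.

What do the drawn structures require? In the names used from here on, partner A is `COC(=O)[C:3](C)=[N+:4]=[N-:8]`, which bears C3, N4 and N8, and partner B is `C[C:2]#[C:9]Br`, which bears C2 and C9. The whole change is `COC(=O)[C:3](C)=[N+:4]=[N-:8].C[C:2]#[C:9]Br>>COC(=O)[C@@:3]1(C)[N:4]=[N:8][C:2](C)=[C:9]1Br`. C3-C9 forms and N8-C2 forms, and a ring of five atoms is closed in the product `COC(=O)[C@@:3]1(C)[N:4]=[N:8][C:2](C)=[C:9]1Br`. C3 ends up with four different neighbours: the ester group, the methyl group, N4 and C9.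

How high should the climb be? The forecaster expected the substituents at both ends of the alkyne to make the approach costly. It thought that the fully substituted carbon arising at the diazo end would add to that cost. The barrier that it guessed was therefore expected to lie above that of a terminal, electron-poor alkyne.

Which of the two new contacts would be the tighter one? The forecaster argued that the bromine-bearing carbon would keep more electron density, so that the methyl-bearing carbon should be the one the supposedly nucleophilic nitrogen seeks. It concluded that the nitrogen-carbon contact would be the shorter of the two at the saddle point and that the carbon-carbon contact would be the longer.

Where on the path would the saddle point lie? The forecaster reasoned that the energy released on closing the ring should place it on the reactant side.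

Now to the calculation, beginning with geometry. At the saddle point the reacting atoms form a ring of five atoms, with the ester carbonyl group s-trans to the C3-N4 double bond, and the path has a single stage. For the carbon-carbon contact the optimised structure has a C3-C9 distance of 2.29 Å at the transition state. The forecast of 2.45 Å for C3-C9 is 0.16 Å longer than the calculated value. At the end of the path this contact has become a C3-C9 distance of 1.50 Å at the product end of the path.

The other contact comes next. The same structure shows an N8-C2 distance of 2.27 Å at the transition state. On this length, the forecast of 2.20 Å for N8-C2 is 0.07 Å shorter than the calculated value and counts as a hit. In the finished ring the calculation finds an N8-C2 distance of 1.43 Å at the product end of the path.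

How far have the bonds come at that point? A convention is needed for this: charges are IAO charges and bond orders are Wiberg bond orders in the IAO basis, at B3LYP-D3(BJ)/def2-SVP. By that count, the bond order of C3-C9 at the transition state, 0.27, and that of N8-C2, 0.26, are about the same. Among the bonds already present, the saddle point has C9-C2 with a bond order of 2.47 at the transition state and N4-N8 with a bond order of 2.30. Over the pair of new bonds, the two forming bonds have made 25% of their change in bond order on average. As to the position of the saddle point, the blind forecast that the transition state would be early holds: the transition state is early.

What does it cost to reach this geometry? The energies need their convention too: unless something else is named, an energy here is an enthalpy at ωB97M-V/def2-TZVP on geometries from B3LYP-D3(BJ)/def2-SVP in the gas phase, and a barrier is counted from the complex of the two partners. Split into the parts of each molecule, the 17.4 kcal/mol of electronic energy to distort partner A, the 13.1 kcal/mol of electronic energy to distort partner B and the electronic interaction energy of -16.8 kcal/mol between them add up to the barrier of 13.7 kcal/mol in electronic energy above the separated molecules at B3LYP-D3(BJ)/def2-SVP in the gas phase. Between the two molecules, partner A has given up 0.11 e of charge at the transition state.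

What does the ring closure return? From one end of the path to the other the computed change is a reaction energy of -48.6 kcal/mol in enthalpy between the minima at the two ends of the path at ωB97M-V/def2-TZVP//B3LYP-D3(BJ)/def2-SVP in the gas phase.

The climb itself remains. It comes out as a 21.7 kcal/mol barrier in enthalpy above the complex of the two partners at ωB97M-V/def2-TZVP//B3LYP-D3(BJ)/def2-SVP in the gas phase. The blind forecast of 22.0 kcal/mol for the barrier in enthalpy above the complex of the two partners at ωB97M-V/def2-TZVP//B3LYP-D3(BJ)/def2-SVP in the gas phase lies 0.3 kcal/mol over the calculated value and counts as a hit.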